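In the reaction `COC(=O)c1ccc([S@:7]([CH2:8][CH:6]=[CH2:1])=[O:5])cc1>>COC(=O)c1ccc([S:7][O:5][CH2:1][CH:6]=[CH2:8])cc1`, the sulfur S7 of the reactant carries three groups as drawn: the oxygen O5, an allyl chain and a benzene ring. As drawn, from left to right, this step is a [2,3]-sigmatropic rearrangement of an allylic sulfoxide or selenoxide (the Mislow-Evans type). The allyl chain is joined to sulfur through its methylene carbon C8. C8 is bonded to the methine carbon C6, and C6 is double-bonded to the terminal methylene carbon C1. Hydrogen is the only substituent on these three carbons: two on C8, one on C6 and two on C1. The oxygen O5 is a terminal atom, double-bonded to S7 as drawn, and it bears no other group. S7 is drawn with a defined configuration. The benzene ring is bonded directly to S7 and carries a methyl ester group in the para position; neither the ring nor the ester group has a bond on the list of those that change. Five atoms react: S7, O5, C8, C6 and C1. The C1-O5 bond forms, joining the oxygen to the terminal alkene carbon of the chain. The C8-S7 bond breaks, and the link between sulfur and the chain's methylene carbon is lost. The C6-C8 bond rises to a double bond, the C1-C6 bond drops to a single bond, and the S7-O5 bond drops to a single bond. At the saddle point, the reacting atoms form a ring of five atoms. In the product, S7 bears the benzene ring and O5, O5 bridges S7 and C1, and C8 is the new terminal methylene carbon. Gas phase, electronic energies, barriers from the reactant at its lowest located minimum; the geometries come from B3LYP-D3(BJ)/def2-SVP. +1.1 kcal/mol: by so much this step's barrier moves from M06-2X/def2-TZVP, 22.8 kcal/mol, to ωB97M-V/def2-TZVP, 23.9 kcal/mol. In its class, 99 steps computed alike, the same change comes to +0.4 kcal/mol in the median and to between -0.2 kcal/mol and +1.0 kcal/mol in eight of ten: this step lies over the upper end of that span. A small median move, +0.4 kcal/mol: what counts on a next step of this class computed alike is the allowance, 0.6 kcal/mol around the barrier at M06-2X/def2-TZVP with the median added: it held in eight of ten or more of these steps. This step's own sum, 23.2 kcal/mol, misses its barrier at ωB97M-V/def2-TZVP by 0.7 kcal/mol: more than the allowance; without the median added the miss is 1.1 kcal/mol; this step is one of the 99 steps counted.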